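What does this step do to its bonds, atom by atom, and what margin belongs on a further step of its class? In `Fc1cccc(-c2ccc[n:2][c:6]2[N:4]=[N+:1]=[N-:3])c1>>Fc1cccc(-c2ccc[n:2]3[n:3][n:1][n:4][c:6]23)c1`, the left side has an azide group on C6 and the ring nitrogen N2 directly beside C6, and the ring carbon on the other side of C6 bears a fluorophenyl ring. As drawn, from left to right, this step is an azide-tetrazole ring closure. The reactant `[N-:3]=[N+:1]=[N:4][c:6]1[n:2]cccc1-c1cccc(F)c1` is a pyridine with two substituents on neighbouring ring carbons: the azide group, and the fluorophenyl ring, whose fluorine stands meta to the bond between the two rings. The azide group is an open chain of three nitrogens, attached to the ring through N4, with N1 in the middle and N3 at the free end. N1 carries a formal positive charge and N3 a formal negative charge. C6 carries no hydrogen: its neighbours are N2, N4 and the ring carbon that bears the fluorophenyl ring. N2 has two neighbours in the reactant, C6 and a ring carbon. The product `Fc1cccc(-c2ccc[n:2]3[n:3][n:1][n:4][c:6]23)c1` is an isomer of the reactant, drawn with no formal charges. It contains a five-membered ring of four nitrogens and one carbon, fused to a six-membered ring. The new bond is N2-N3, which joins the free end of the chain to the ring nitrogen. The new ring runs through N2, N3, N1, N4 and C6, and N2 and C6 are the two atoms shared by the fused rings. As drawn, no bond is gone. Both levels are run on one set of geometries, from B3LYP-D3(BJ)/def2-SVP; all energies are electronic energies in the gas phase; a reaction energy is the difference between the reactant and the product, each at its lowest located minimum. At M06-2X/def2-TZVP this step's reaction energy is -3.7 kcal/mol; at ωB97M-V/def2-TZVP it is -5.7 kcal/mol; that is a shift of -2.0 kcal/mol. For this class (401 counted steps), shifts run from -2.9 kcal/mol to -2.2 kcal/mol in eight cases of ten, with a median of -2.4 kcal/mol; this step is among those counted and lies over that span. On a further step of the class, the class's rule gives its reaction energy at ωB97M-V/def2-TZVP as the one at M06-2X/def2-TZVP less 2.4 kcal/mol, usually to within 0.5 kcal/mol (how far the span above reaches from its median); such a margin covers the move from one level to the other and says nothing of the error left at the second. For this step the rule yields -3.7 kcal/mol less 2.4 kcal/mol, that is -6.1 kcal/mol; at ωB97M-V/def2-TZVP the calculation gives -5.7 kcal/mol, 0.4 kcal/mol away, inside the margin; since the margin is the span's longer side, a step beyond the end nearer the median can still lie inside it.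

How often such an estimate holds was counted on some computed cases of the class; for further cases it may hold less often.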